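`N/[N:8]=[C:1](N)/[C:4](O)=[CH:9]\N`

Start with the bonds, and take them by their labels. One new bond has to be made: C9-N8 forms, and nothing is cut. Write the open chain `N/[N:8]=[C:1](N)/[C:4](O)=[CH:9]\N` beside the ring product `N[N:8]1[C:1](N)=[C:4](O)[C@H:9]1N` and follow the atoms. N8 is the imine nitrogen, and it carries an amino group. C1 is the carbon next to it, with an amino group of its own. C4 bears the hydroxyl group. C9 is the chain end, holding one hydrogen and a third amino group. What happens along the chain when its two ends join? C1-N8 drops to a single bond, C1-C4 rises to a double bond, and C4-C9 drops to a single bond. You have four reacting atoms. At the saddle point they form a ring of four atoms.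

Now the questions you cannot settle with a pencil. How high is the barrier of this closure? How much does that number move when the level changes while the geometries stay as they are? What does the product cost against the open chain?

You need a convention ahead of any energy. Here it is: the level is B3LYP-D3(BJ)/def2-SVP in the gas phase and the energies are given in electronic energy, unless something else is named; a barrier is counted from the minimum at the reactant end of the path. For the closure the calculation gives a 49.9 kcal/mol barrier in electronic energy above the minimum at the reactant end of the path at B3LYP-D3(BJ)/def2-SVP in the gas phase. For the cost of the product it gives a reaction energy in electronic energy between the minima at the two ends of the path at B3LYP-D3(BJ)/def2-SVP in the gas phase that comes to 34.5 kcal/mol.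

Keep the saddle point and the minima on both sides as optimised, and take single points on them. Which level comes next by name? The one with the same basis set, where the calculation gives a 50.2 kcal/mol barrier in electronic energy above the minimum at the reactant end of the path at B3LYP/def2-SVP//B3LYP-D3(BJ)/def2-SVP in the gas phase. Set beside the starting value, in electronic energy in the gas phase, the change from B3LYP-D3(BJ)/def2-SVP to B3LYP/def2-SVP//B3LYP-D3(BJ)/def2-SVP moves the barrier, counted from the minimum at the reactant end of the path, by 0.3 kcal/mol, which counts as about the same. Between the end points you find a reaction energy in electronic energy between the minima at the two ends of the path at B3LYP/def2-SVP//B3LYP-D3(BJ)/def2-SVP in the gas phase that comes to 34.4 kcal/mol.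

Then you go on to the third level, for which the calculation gives a 50.5 kcal/mol barrier in electronic energy above the minimum at the reactant end of the path at ωB97M-V/def2-TZVP//B3LYP-D3(BJ)/def2-SVP in the gas phase. What is the shift this time? By the calculation, in electronic energy in the gas phase, the change from B3LYP-D3(BJ)/def2-SVP to ωB97M-V/def2-TZVP//B3LYP-D3(BJ)/def2-SVP moves the barrier, counted from the minimum at the reactant end of the path, by 0.7 kcal/mol, which counts as about the same. And for the product against the open chain, the calculation gives a reaction energy in electronic energy between the minima at the two ends of the path at ωB97M-V/def2-TZVP//B3LYP-D3(BJ)/def2-SVP in the gas phase that comes to 29.7 kcal/mol.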